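What has to happen to the bonds in `O=[C:9]1[CH:8]=[CH:1][C@@:7]1(F)c1ccco1>>O=[C:9]=[CH:8]/[CH:1]=[C:7](\F)c1ccco1`, and how high is the barrier?

Start with the one bond that has to break: C9-C7, the ring bond between the carbonyl carbon and the carbon that carries the fluorine and the furan ring. No new connection between atoms is made anywhere in this step, and the three other changes are changes of bond order along the carbon chain that remains. Take them one bond at a time. C9-C8 rises to a double bond, and C9, which keeps its double bond to the oxygen, ends up as the central carbon of a ketene. C8-C1 drops to a single bond, so the double bond of the ring is gone from its old place. C1-C7 rises to a double bond, which gives a new alkene at the other end of the chain, with the fluorine and the furan ring on C7.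

Now count the atoms with me. The reactant is a four-membered ring of C9, C8, C1 and C7, with the carbonyl group at C9 and one double bond, between C8 and C1. Cutting C9-C7 leaves an open chain of the same four carbons, in the order C7, C1, C8, C9. So this is a ring opening: one molecule goes in, one molecule comes out, and every atom is kept. Two electron pairs are redistributed, the pair of C9-C7 and the second pair of C8-C1. C7 is a stereocentre in the reactant, and in the product it is an alkene carbon, drawn as one defined alkene isomer. The furan ring takes no part, for none of its bonds changes.

Each number in a solvent rests on single points at the gas-phase geometries, in electronic energy at B3LYP-D3(BJ)/def2-SVP, and is set against the gas phase; the barrier is counted from the minimum at the reactant end of the path; up to 0.5 kcal/mol counts as about the same.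

The calculation finds a barrier of 26.5 kcal/mol in the gas phase for this ring opening.

Acetonitrile raises the barrier by 1.3 kcal/mol in the conductor-like model and raises it by 1.6 kcal/mol in SMD.

Toluene raises the barrier by 0.7 kcal/mol in the conductor-like model and raises it by 1.1 kcal/mol in SMD.

Acetonitrile leaves the barrier 0.6 kcal/mol above where toluene leaves it, both in the conductor-like model.

The charges are IAO charges.

The labelled atoms are C9, C8, C1 and C7, the carbons of the ring as drawn in the reactant: C9-C7 breaks, C9-C8 rises to a double bond, C1-C7 rises to a double bond, and C8-C1 drops to a single bond.

Signs aside, the labelled atoms bear about as much charge at the transition state as at the reactant end of the path.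

In every 100 steps computed alike whose labelled atoms bear about as much charge, signs aside, at the transition state, acetonitrile in the conductor-like model lowers the barrier in 51, raises it in 16 and leaves it about the same in 33: this step belongs to the 16 with the higher barrier; in SMD acetonitrile raises this step's barrier.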